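What has to change in `O=S(Nc1nccs1)(=O)c1ccc(NCc2ccc(Cl)[c:2]c2OC[CH:1]=[CH2:4])cc1>>n1ccsc1NS(c1ccc(NCc2ccc(Cl)[c:2]3[CH2:4][CH:1]COc32)cc1)(=O)=O`, and how high is the barrier?

C4-C2 forms, and C4-C1 becomes single. No bond breaks outright as drawn. Now look at the atoms involved. C2 is a ring carbon with no hydrogen and no substituent drawn on it, and its two ring neighbours carry the chlorine and the ether oxygen. C4 is the terminal methylene of the allyl group. C1 is the carbon joined to it, and it bears one hydrogen and the methylene group next to the oxygen. In the product, C1 is the carbon left with an open valence, and the new ring holds the oxygen as one of its members.

As drawn, the step is a closure of a six-membered ring by an aryl radical on an allyl group.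

That leaves some questions open. How close do C4 and C2 stand at the saddle point? How much has the double bond stretched there? We need a reference for the second question, and the allyl group of the reactant supplies it, with C4-C1 measuring 1.32 Å at the path's start. The calculation places C4-C2 measuring 2.35 Å in the transition structure, beside a C4-C1 distance of 1.34 Å at the saddle. And what do the same two bonds look like in the closed ring? The computed structure has C4-C2 of length 1.51 Å at the path's product end, with C4-C1 at 1.48 Å at the end of the path.

Now for the energies: the scale is gas-phase free energy (low modes treated after Grimme, 1 atm and 298 K), from the starting minimum. OrbMol v2 (a neural network potential) gave both geometries and energies. How high is the climb to that transition state? The calculation returns a barrier of 5.3 kcal/mol. And where does the step finish? For the whole step there is a reaction energy of -40.5 kcal/mol from start to end of the path. One initial conformer lies behind the barrier. The potential approximates ωB97M-V in def2-TZVPD.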